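Question: which bonds change when the two molecules of this reaction combine, and how high is the barrier of the step?

The reaction as drawn is `C[C:8](=[O:7])[CH:6]=[C:10]=[O:5].C[Si](C)(C)[C:9]#[CH:4]>>C[Si](C)(C)[c:9]1[o:7][c:8](C)[cH:6][c:10](=[O:5])[cH:4]1`. In `C[C:8](=[O:7])[CH:6]=[C:10]=[O:5]`, a methyl group and the carbonyl oxygen O7 sit on C8, and C8 is joined to C6, which carries one hydrogen. C6 is doubly bonded to C10, and C10 carries nothing but C6 and the doubly bonded oxygen O5. In `[CH:4]#[C:9][Si](C)(C)C`, the trimethylsilyl group sits on C9, and the other end of the triple bond, C4, carries one hydrogen.

Now compare the two sides of the arrow. O7 ends up bonded to C9, and C10 ends up bonded to C4, so two bonds form, O7-C9 and C10-C4, and no atom leaves either molecule. The silicon-bearing carbon thus becomes the neighbour of the oxygen, and the hydrogen-bearing carbon the neighbour of C10.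

Counting round the product `C[c:8]1[cH:6][c:10](=[O:5])[cH:4][c:9]([Si](C)(C)C)[o:7]1`, the ring runs C9, O7, C8, C6, C10, C4 and back to C9, which makes six ring atoms. O7 is now the ring oxygen between C8 and C9. The methyl group stays on C8, the trimethylsilyl group stays on C9, and O5 remains outside the ring as the ketone oxygen on C10.

The drawn bonds inside the ring are rearranged as well. O7-C8 drops to a single bond, C6-C10 drops to a single bond, and C8-C6 rises to a double bond. C9-C4 drops to a double bond. C10-O5 is drawn double on both sides of the arrow.

That leaves the height of the barrier.

Energies are electronic, at B3LYP-D3(BJ)/def2-SVP; the barrier is counted from the complex of the two partners; each number in a solvent rests on single points at the gas-phase geometries and is set against the gas phase; 0.5 kcal/mol or less counts as about the same. The calculation finds a barrier of 19.3 kcal/mol in the gas phase. Each of the new bonds O7-C9 and C10-C4 ends on a carbon of the triple bond of the drawn alkyne. Acetonitrile raises the barrier by 1.7 kcal/mol in the conductor-like model and raises it by 1.5 kcal/mol in SMD. Toluene raises the barrier by 0.9 kcal/mol in the conductor-like model and raises it by 0.1 kcal/mol in SMD: the second counts as about the same as in the gas phase. Acetonitrile leaves the barrier 0.8 kcal/mol above where toluene leaves it, both in the conductor-like model. By charge is meant the IAO charge. The labelled atoms as drawn are C4, C6, C8, C9, C10, O5 and O7: O7-C9 and C10-C4 are the new bonds, and C8-C6, O7-C8, C6-C10, C9-C4 and C10-O5 are the bonds whose order changes. Signs aside, the labelled atoms bear 0.17 e less charge at the transition state than at the reactant end of the path. Of every 100 steps computed alike whose labelled atoms bear over 0.10 e less charge, signs aside, at the transition state, acetonitrile in the conductor-like model lowers the barrier in 30, leaves it about the same in 35 and raises it in 35: this step is one of the 35 with the higher barrier; in SMD acetonitrile raises this step's barrier.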